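In the parent ring, `[CH:3]1=[CH:1][CH2:7][S:5][CH:8]=[CH:9]1`, the sulfur S5 is bonded to the methylene carbon C7 and to C8, and C7 is also bonded to C1. No substituent stands on S5, on C7 or on their ring neighbours C8 and C1 in either member. The second member, `C[Si](C)(C)C[C:3]1=[CH:1][CH2:7][S:5][CH:8]=[CH:9]1`, carries a (trimethylsilyl)methyl group on C3, where the hydrogen member has a hydrogen atom. C3 is bonded to C1 and C9, and C1 links it to C7: the changed group sits further off, on an atom that neither gains nor loses a bond.

The step is drawn as `[CH:3]1=[CH:1][CH2:7][S:5][CH:8]=[CH:9]1>>[CH:3](/[CH:1]=[CH2:7])=[CH:9]/[CH:8]=[S:5]`. S5-C7 breaks, and the ring opens to a chain. C7-C1, C3-C9 and S5-C8 rise to double bonds. C1-C3 and C9-C8 drop to single bonds. C3 carries a double bond at both ends of the step.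

What might one make of the group on C3 from the structures alone? The forecaster reasoned that the transition state would carry some positive charge over C7, C1 and C3. That charge would then reach the very carbon that bears the group. The forecaster argued that the carbon-silicon bond would spread the charge from C3 onto silicon. Hydrogen would offer nothing of the kind. The forecaster concluded that the (trimethylsilyl)methyl member would have the lower barrier. It reasoned that the gap should stay in check because the charge would be only partial.

The level is ωB97M-V/def2-TZVP//B3LYP-D3(BJ)/def2-SVP in the gas phase, the energies are given in electronic energy and a barrier is counted from the reactant at its lowest located minimum, unless something else is named. The blind forecast that the (trimethylsilyl)methyl member would have the lower barrier holds: the barrier in electronic energy above the reactant at its lowest located minimum at ωB97M-V/def2-TZVP//B3LYP-D3(BJ)/def2-SVP in the gas phase for the (trimethylsilyl)methyl member, 30.2 kcal/mol, is lower than that for the hydrogen member, 31.9 kcal/mol. On the size of the gap, the blind forecast of 1.5 kcal/mol for the gap by which the (trimethylsilyl)methyl member would lie below the other, both barriers taken in electronic energy above the reactant at its lowest located minimum at ωB97M-V/def2-TZVP//B3LYP-D3(BJ)/def2-SVP in the gas phase, came out 0.2 kcal/mol too small, which counts as a hit. Across the pair, the barrier in electronic energy above the reactant at its lowest located minimum at ωB97M-V/def2-TZVP//B3LYP-D3(BJ)/def2-SVP in the gas phase of the (trimethylsilyl)methyl member lies 1.7 kcal/mol below that of the hydrogen member.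

What do the two transition states look like? By bond order is meant the Wiberg bond order in the IAO basis, by charge the IAO charge, at B3LYP-D3(BJ)/def2-SVP. Concerning S5-C7 and its carbon end, the two members are about the same in the share of its change in bond order that S5-C7 has made and the charge on C7, all at the transition state. The transition state is late in both members. At the sulfur end of the breaking bond, the charge on S5 at the transition state of the (trimethylsilyl)methyl member, -0.05 e, is more negative than that at the transition state of the hydrogen member, -0.02 e.

Where the step ends is the next question, and there the reaction energy in electronic energy between the reactant and the product, each at its lowest located minimum at ωB97M-V/def2-TZVP//B3LYP-D3(BJ)/def2-SVP in the gas phase for the hydrogen member, 18.2 kcal/mol, and that for the (trimethylsilyl)methyl member, 17.8 kcal/mol, are about the same. Finally, for the method that supplied the geometries, the barrier in electronic energy above the reactant at its lowest located minimum at B3LYP-D3(BJ)/def2-SVP in the gas phase for the hydrogen member, 24.1 kcal/mol, is higher than that for the (trimethylsilyl)methyl member, 22.6 kcal/mol.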